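`C[CH:9]=[N+:7]=[N-:5].Fc1ccccc1C[C:3]#[CH:8]`

Start with the ring of atoms where the bonds change: C9, N7, N5, C8 and C3, five atoms in all, closed by the two new bonds. Here is the step as drawn: `C[CH:9]=[N+:7]=[N-:5].Fc1ccccc1C[C:3]#[CH:8]>>C[C@H:9]1[N:7]=[N:5][CH:8]=[C:3]1Cc1ccccc1F`. As drawn, from left to right, this step is a 1,3-dipolar cycloaddition of a diazo compound to an alkyne.

Left partner: C9 is the carbon of the diazo unit. It carries a methyl group and one hydrogen, and it is joined to N7, which in turn is joined to the terminal nitrogen N5. N7 bears the formal plus charge and N5 the formal minus charge. Right partner: C3 and C8 are the two alkyne carbons. C8 carries one hydrogen, and C3 carries the methylene group that links it to the benzene ring. The fluorine stands on the ring carbon next to the one bearing that methylene group.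

Two bonds form: C9-C3 and N5-C8. In the drawing, C9-N7 drops to a single bond, and C3-C8 goes from triple to double. The new ring holds a nitrogen-nitrogen double bond between N7 and N5 and a carbon-carbon double bond between C8 and C3. C9 and C8 each keep their hydrogen, and every atom of the two partners stands in the drawn product. C9 is drawn as a stereocentre there.

Conventions for these notes: the level is B3LYP-D3(BJ)/def2-SVP in the gas phase, the energies are given in electronic energy and a barrier is counted from the complex of the two partners, unless something else is named. Also, the charges are IAO charges and the bond orders are of Wiberg's kind, in the IAO basis.

Watch two pairs of atoms along the path: C9 with C3, and N5 with C8. In the computed path, the point at 2% of the stretch of the path in which the bonds change has an electronic energy at B3LYP-D3(BJ)/def2-SVP in the gas phase of 8.9 kcal/mol above the complex of the two partners, with 2.64 Å for C9-C3 (bond order 0.06), 2.59 Å for N5-C8 (0.06).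

Where does the transition state lie? 31% of the stretch of the path in which the bonds change lies before the transition state.

And how high does it stand? The climb comes out as a 16.6 kcal/mol barrier in electronic energy above the complex of the two partners at B3LYP-D3(BJ)/def2-SVP in the gas phase. Right beside it goes an 18.7 kcal/mol barrier in electronic energy above the complex of the two partners at ωB97M-V/def2-TZVP//B3LYP-D3(BJ)/def2-SVP in the gas phase.

How far have the two forming bonds come at that transition state? Early or late is judged here by the bond orders: on average the two forming bonds have come 26% of their way at the transition state (early under 40%, late over 60%), which makes it early; the place on the way, in per cent of the stretch, is a second measure.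

The path has a single stage.

Back to C9-C3 and N5-C8 for the next point: in the calculation, the point at 77% of the stretch of the path in which the bonds change has an electronic energy at B3LYP-D3(BJ)/def2-SVP in the gas phase of 20.6 kcal/mol below the complex of the two partners, with 1.68 Å for C9-C3 (bond order 0.89), 1.86 Å for N5-C8 (0.80).

The path goes on beyond the point at 77% of that stretch: the energy there is still 30.5 kcal/mol above the minimum at the product end of the path. The step comes out with a reaction energy of -51.1 kcal/mol in electronic energy between the minima at the two ends of the path at B3LYP-D3(BJ)/def2-SVP in the gas phase.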